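Look at what sits on the reacting atoms in `O=C(c1cccc([C:4]#[N+:8][S-:1])c1)C(F)(F)F.C[CH:7]=[CH2:3]>>C[C@@H:7]1[C:4](c2cccc(C(=O)C(F)(F)F)c2)=[N:8][S:1][CH2:3]1`. C4 carries a benzene ring, and that ring has a trifluoroacetyl group in the meta position. N8 stands between C4 and S1, with a formal positive charge on N8 and a formal negative charge on S1. In the alkene, C7 carries the methyl group and C3 is a methylene end. C4-C7 forms, S1-C3 forms, C4-N8 drops from a triple to a double bond and C7-C3 drops to a single bond. The product is a five-membered ring made up of C7, C4, N8, S1 and C3. As drawn, from left to right, this step is a 1,3-dipolar cycloaddition of a nitrile sulfide to an alkene.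

The saddle point of this step and the minima on both sides were optimised at B3LYP-D3(BJ)/def2-SVP, and every other level here is a single point on those same geometries. For a chemist planning this reaction, the open questions are plain. How high is the barrier? How far does that number differ from one level to the next? And what becomes of the reaction energy?

What follows is electronic energy at B3LYP-D3(BJ)/def2-SVP in the gas phase wherever nothing else is named, with each barrier counted from the separated molecules. Start with the shifts. Going from B3LYP-D3(BJ)/def2-SVP to M06-2X/6-311+G(d,p)//B3LYP-D3(BJ)/def2-SVP, in electronic energy in the gas phase, raises the barrier, counted from the separated molecules, by 4.5 kcal/mol. The next level keeps that functional and changes the basis set: going from B3LYP-D3(BJ)/def2-SVP to M06-2X/6-31G(d)//B3LYP-D3(BJ)/def2-SVP, in electronic energy in the gas phase, raises the barrier, counted from the separated molecules, by 3.9 kcal/mol. Another functional comes next, and going from B3LYP-D3(BJ)/def2-SVP to ωB97M-V/def2-TZVP//B3LYP-D3(BJ)/def2-SVP, in electronic energy in the gas phase, raises the barrier, counted from the separated molecules, by 4.4 kcal/mol. The remaining two levels share one functional: going from B3LYP-D3(BJ)/def2-SVP to ωB97X-D/6-311+G(d,p)//B3LYP-D3(BJ)/def2-SVP, in electronic energy in the gas phase, raises the barrier, counted from the separated molecules, by 4.9 kcal/mol, and going from B3LYP-D3(BJ)/def2-SVP to ωB97X-D/def2-TZVP//B3LYP-D3(BJ)/def2-SVP, in electronic energy in the gas phase, raises the barrier, counted from the separated molecules, by 5.9 kcal/mol.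

Now the barriers themselves, level by level: with the saddle point and the minima on both sides kept as optimised at B3LYP-D3(BJ)/def2-SVP, the barrier in electronic energy above the separated molecules in the gas phase comes to 4.8 kcal/mol at B3LYP-D3(BJ)/def2-SVP, 9.4 kcal/mol at M06-2X/6-311+G(d,p), 8.7 kcal/mol at M06-2X/6-31G(d), 9.2 kcal/mol at ωB97M-V/def2-TZVP, 9.7 kcal/mol at ωB97X-D/6-311+G(d,p) and 10.8 kcal/mol at ωB97X-D/def2-TZVP.

The other end of the path is the ring product, and the same levels apply to it. The step comes with a -46.5 kcal/mol reaction energy in electronic energy between the separate, relaxed molecules of the two sides at B3LYP-D3(BJ)/def2-SVP in the gas phase. Going on through the single points, the calculation has a -50.6 kcal/mol reaction energy in electronic energy between the separate, relaxed molecules of the two sides at M06-2X/6-311+G(d,p)//B3LYP-D3(BJ)/def2-SVP in the gas phase and a -52.8 kcal/mol reaction energy in electronic energy between the separate, relaxed molecules of the two sides at M06-2X/6-31G(d)//B3LYP-D3(BJ)/def2-SVP in the gas phase. The next three levels give a -54.6 kcal/mol reaction energy in electronic energy between the separate, relaxed molecules of the two sides at ωB97M-V/def2-TZVP//B3LYP-D3(BJ)/def2-SVP in the gas phase, a -52.1 kcal/mol reaction energy in electronic energy between the separate, relaxed molecules of the two sides at ωB97X-D/6-311+G(d,p)//B3LYP-D3(BJ)/def2-SVP in the gas phase and a -51.4 kcal/mol reaction energy in electronic energy between the separate, relaxed molecules of the two sides at ωB97X-D/def2-TZVP//B3LYP-D3(BJ)/def2-SVP in the gas phase.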